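`CO/[CH:2]=[CH:7]/[CH:5]=[CH2:1].COC[CH:8]=[S:3]`

Let us stand at the board with the ring of six reacting atoms, C1, C5, C7, C2, C8 and S3, which the step `CO/[CH:2]=[CH:7]/[CH:5]=[CH2:1].COC[CH:8]=[S:3]>>COC[C@@H:8]1[C@@H:2](OC)[CH:7]=[CH:5][CH2:1][S:3]1` closes. As drawn, from left to right, this step is a hetero-Diels-Alder reaction of a diene with a thiocarbonyl compound.

We read the left side slowly. The diene `[CH2:1]=[CH:5]/[CH:7]=[CH:2]/OC` carries a methoxy group on C2, and C1 at its other end is a methylene end. The thiocarbonyl compound `COC[CH:8]=[S:3]` carries a methoxymethyl group on C8, and C8 is doubly bonded to S3. Reading across the arrow, C2-C8 forms and C1-S3 forms, so two bonds form. C8-S3 drops to a single bond, C2-C7 drops to a single bond and C5-C1 drops to a single bond, while C7-C5 rises to a double bond. The saddle point we discuss is exo, with the methoxymethyl group as the reference group.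

Now we write our questions on the board. How high is this saddle point? When we say the barrier, which number do we mean, given that one saddle point carries several? In which direction does each new kind of energy move it?

We need a convention before any number. Unless something else is named, barriers are counted from the separated molecules and given in electronic energy, in the gas phase, at ωB97M-V/def2-TZVP//B3LYP-D3(BJ)/def2-SVP.

On that footing we write down a barrier that comes to 9.9 kcal/mol above the separated molecules, in electronic energy at ωB97M-V/def2-TZVP//B3LYP-D3(BJ)/def2-SVP in the gas phase. Next we bring in zero-point energy, which leaves us with a barrier that comes to 11.8 kcal/mol above the separated molecules, in electronic energy with zero-point energy at ωB97M-V/def2-TZVP//B3LYP-D3(BJ)/def2-SVP in the gas phase.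

Enthalpy comes next on our list. The enthalpy of activation is the difference in enthalpy between the saddle point and the separated molecules, the heat that the climb takes up at constant pressure. For our step we note a barrier that comes to 11.0 kcal/mol above the separated molecules, in enthalpy at ωB97M-V/def2-TZVP//B3LYP-D3(BJ)/def2-SVP in the gas phase.

We turn to free energy, and the harmonic treatment brings us to a barrier that comes to 25.1 kcal/mol above the separated molecules, in free energy (harmonic, 1 atm) at ωB97M-V/def2-TZVP//B3LYP-D3(BJ)/def2-SVP in the gas phase. Written as a shift, the barrier, counted from the separated molecules, rises by 15.2 kcal/mol when free energy (harmonic, 1 atm) takes the place of electronic energy at B3LYP-D3(BJ)/def2-SVP in the gas phase.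

Then we take up the treatment of low modes, and the calculation arrives at a barrier that comes to 25.7 kcal/mol above the separated molecules, in free energy (low modes after Grimme, 1 atm) at ωB97M-V/def2-TZVP//B3LYP-D3(BJ)/def2-SVP in the gas phase.

The standard state is the last thing we change. The harmonic treatment now stands at a barrier that comes to 23.2 kcal/mol above the separated molecules, in free energy (harmonic, 1 M) at ωB97M-V/def2-TZVP//B3LYP-D3(BJ)/def2-SVP in the gas phase. With the low modes treated as before, we write a barrier that comes to 23.8 kcal/mol above the separated molecules, in free energy (low modes after Grimme, 1 M) at ωB97M-V/def2-TZVP//B3LYP-D3(BJ)/def2-SVP in the gas phase.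

Where does the step lead? It leads to the ring `COC[C@H:8]1[S:3][CH2:1][CH:5]=[CH:7][C@@H:2]1OC`, in which C2 and C8 are neighbours and S3 is bonded to C1. The path has a -29.3 kcal/mol reaction energy between the minima at the two ends of the path, in electronic energy at B3LYP-D3(BJ)/def2-SVP in the gas phase. The path also has a -34.8 kcal/mol reaction energy between the minima at the two ends of the path, in electronic energy at ωB97M-V/def2-TZVP//B3LYP-D3(BJ)/def2-SVP in the gas phase.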